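Given `N#CC1=CC=CC1` and `S=Cc1ncco1`, which end of the diene takes the sulfur, and does the endo or exo name of the path count for anything in the barrier?

The labels settle what can be read off directly. In `N#C[C:5]1=[CH:6][CH:4]=[CH:3]C1` a ring of five atoms carries double bonds at C5-C6 and C3-C4, joined through C4-C6. The ends of the diene are C3, which bears a hydrogen, and C5, which bears the cyano group. In `c1coc([CH:1]=[S:2])n1` C1 carries a hydrogen and the oxazole ring and is double-bonded to S2.

Two bonds form, one at each end of the diene, and the partner can lie across those ends in two senses. With sulfur on C5, C3-C1 and C5-S2 form, as drawn in `N#C[C:5]1=[CH:6][CH:4]=[CH:3]C1.c1coc([CH:1]=[S:2])n1>>N#C[C@@:5]12C[C@@H:3]([CH:4]=[CH:6]1)[C@@H:1](c1ncco1)[S:2]2`. With sulfur on C3, C5-C1 and C3-S2 form, as drawn in `N#C[C:5]1=[CH:6][CH:4]=[CH:3]C1.c1coc([CH:1]=[S:2])n1>>N#C[C@:5]12C[C@H:3]([CH:4]=[CH:6]1)[S:2][C@@H:1]2c1ncco1`. On either route C1-S2 drops to a single bond, C4-C6 rises to a double bond, and C3-C4 and C5-C6 drop to single bonds. In each product C3 and C5 are bridgeheads, linked by the methylene carbon, by C4 and C6, and by C1 and S2. Each pairing then goes by two names, endo and exo. In that order, the drawn products are `N#C[C@:5]12[CH:6]=[CH:4][C@H:3](C1)[C@@H:1](c1ncco1)[S:2]2` and `N#C[C@:5]12[CH:6]=[CH:4][C@H:3](C1)[C@H:1](c1ncco1)[S:2]2` for sulfur on C5, and `N#C[C@@:5]12[CH:6]=[CH:4][C@@H:3](C1)[S:2][C@@H:1]2c1ncco1` and `N#C[C@:5]12[CH:6]=[CH:4][C@H:3](C1)[S:2][C@@H:1]2c1ncco1` for sulfur on C3.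

Four paths thus leave the same two molecules, and three questions are open. How far has each new bond come at each transition state? How high is each barrier over the shared starting point? And how do the choice of end and the endo or exo name sit beside each other among those barriers?

At each transition state the reacting atoms form a ring of six atoms. Progress along each new bond is read from its order, and the bond orders are of Wiberg's kind, in the IAO basis, at B3LYP-D3(BJ)/def2-SVP.

Take the endo form with sulfur on C5. The optimised structure has lengths of 2.18 Å for C3-C1 and 2.44 Å for C5-S2 at the transition state of the endo sulfur at more-substituted end path. C3-C1 has covered 40% of the way to its product bond order, and C5-S2 has covered 40% of the way to its product bond order. The exo form of this pairing comes next, with lengths of 2.20 Å for C3-C1 and 2.44 Å for C5-S2 at the transition state of the exo sulfur at more-substituted end path. C3-C1 has covered 39% of the way to its product bond order, and C5-S2 has covered 41% of the way to its product bond order.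

Now put sulfur on C3. The endo form shows lengths of 2.44 Å for C5-C1 and 2.23 Å for C3-S2 at the transition state of the endo sulfur at less-substituted end path. C5-C1 has covered 27% of the way to its product bond order, and C3-S2 has covered 54% of the way to its product bond order. Its exo counterpart has lengths of 2.41 Å for C5-C1 and 2.24 Å for C3-S2 at the transition state of the exo sulfur at less-substituted end path. C5-C1 has covered 30% of the way to its product bond order, and C3-S2 has covered 53% of the way to its product bond order.

With the four structures described, the energies can be taken up. Unless the sentence names something else, read every energy as electronic energy at ωB97M-V/def2-TZVP on geometries from B3LYP-D3(BJ)/def2-SVP in the gas phase and every barrier as measured from the separated molecules. For the four paths, in rising order of the barrier in electronic energy above the separated molecules at ωB97M-V/def2-TZVP//B3LYP-D3(BJ)/def2-SVP in the gas phase: the endo sulfur at less-substituted end path, 4.9 kcal/mol, and the exo sulfur at less-substituted end path, 4.9 kcal/mol, about the same; the endo sulfur at more-substituted end path, 6.0 kcal/mol; the exo sulfur at more-substituted end path, 7.1 kcal/mol. Within the pair with sulfur on C3, the barrier in electronic energy above the separated molecules at ωB97M-V/def2-TZVP//B3LYP-D3(BJ)/def2-SVP in the gas phase of the exo sulfur at less-substituted end path and that of the endo sulfur at less-substituted end path lie 0.0 kcal/mol apart, which counts as about the same. The endo sulfur at less-substituted end path and the exo sulfur at less-substituted end path lie too close to name a winner. Turning to sulfur on C5, the barrier in electronic energy above the separated molecules at ωB97M-V/def2-TZVP//B3LYP-D3(BJ)/def2-SVP in the gas phase of the endo sulfur at more-substituted end path lies 1.1 kcal/mol above that of the endo sulfur at less-substituted end path. For the exo form of that pairing, the barrier in electronic energy above the separated molecules at ωB97M-V/def2-TZVP//B3LYP-D3(BJ)/def2-SVP in the gas phase of the exo sulfur at more-substituted end path lies 2.2 kcal/mol above that of the endo sulfur at less-substituted end path. The four barriers cover a range of 2.2 kcal/mol between the lowest and the highest value of the barrier in electronic energy above the separated molecules at ωB97M-V/def2-TZVP//B3LYP-D3(BJ)/def2-SVP in the gas phase in the series.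

Which new bond has come further at each saddle point? With sulfur on C5, C3-C1 and C5-S2 are about equally far along at the transition state of the endo sulfur at more-substituted end path, and at the transition state of the exo sulfur at more-substituted end path, C5-S2 and C3-C1 are about equally far along. With sulfur on C3, at the transition state of the endo sulfur at less-substituted end path, C3-S2 is further along than C5-C1, and at the transition state of the exo sulfur at less-substituted end path, C5-C1 is less advanced than C3-S2. Where along the path does each saddle point stand? In the calculation, the transition state is central in all four paths.

What do the four closed products come to? For these rings, in rising order of the reaction energy in electronic energy between the separate, relaxed molecules of the two sides at ωB97M-V/def2-TZVP//B3LYP-D3(BJ)/def2-SVP in the gas phase: the endo sulfur at less-substituted end path, -28.0 kcal/mol, and the exo sulfur at less-substituted end path, -27.9 kcal/mol, and the exo sulfur at more-substituted end path, -27.7 kcal/mol, and the endo sulfur at more-substituted end path, -27.1 kcal/mol, about the same.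

The same saddle points also carry barriers from the method that produced their geometries. The endo form with sulfur on C3 has a 0.5 kcal/mol barrier in electronic energy above the separated molecules at B3LYP-D3(BJ)/def2-SVP in the gas phase on the endo sulfur at less-substituted end path. Its exo counterpart has a 0.1 kcal/mol barrier in electronic energy above the separated molecules at B3LYP-D3(BJ)/def2-SVP in the gas phase on the exo sulfur at less-substituted end path. With sulfur on C5, the endo form has a 2.8 kcal/mol barrier in electronic energy above the separated molecules at B3LYP-D3(BJ)/def2-SVP in the gas phase on the endo sulfur at more-substituted end path. The exo form of that pairing has a 3.2 kcal/mol barrier in electronic energy above the separated molecules at B3LYP-D3(BJ)/def2-SVP in the gas phase on the exo sulfur at more-substituted end path.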